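I start with the frontier orbitals of the two molecules, and for that they need names: partner A is `C[N-:5][N+:6]#[C:3]C(F)(F)F`, which bears C3, N5 and N6, and partner B is `C/[CH:7]=[N:9]/C`, which bears C7 and N9. For partner A the calculation places the HOMO of partner A at -7.0 eV at B3LYP-D3(BJ)/def2-SVP and the LUMO of partner A at -1.4 eV at B3LYP-D3(BJ)/def2-SVP. Partner B has the HOMO of partner B at -6.7 eV at B3LYP-D3(BJ)/def2-SVP and the LUMO of partner B at 0.1 eV at B3LYP-D3(BJ)/def2-SVP. Which filled orbital lies closer to which empty one? The gap from the HOMO of partner A to the LUMO of partner B at B3LYP-D3(BJ)/def2-SVP, 7.1 eV, is larger than the gap from the HOMO of partner B to the LUMO of partner A at B3LYP-D3(BJ)/def2-SVP, 5.3 eV.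

I want the whole drawing in front of me next: `C[N-:5][N+:6]#[C:3]C(F)(F)F.C/[CH:7]=[N:9]/C>>C[N:5]1[N:6]=[C:3](C(F)(F)F)[N:9](C)[C@@H:7]1C`. The step drawn here, read from left to right, is a 1,3-dipolar cycloaddition of a nitrile imine to an imine.

On the left, N5 carries the formal minus charge and N6 the formal plus, and both are neutral in the ring on the right. The trifluoromethyl group stands on C3, one methyl group stands on N5 and another on N9, and C7 carries a methyl group and a hydrogen. Two bonds form, C3-N9 and N5-C7, and a five-membered ring closes. N9-C7 drops to a single bond. C3-N6 is drawn triple on the left and double on the right.

Does one new bond run ahead of the other at the transition state, or do both move in step? Where between the starting molecules and the ring does that point lie? And what does it cost to get there?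

The optimised transition state has C3-N9 at 2.05 Å and N5-C7 at 3.45 Å at the transition state. In the new ring of the product, the same two bonds show C3-N9 measuring 1.39 Å at the product end of the path and N5-C7 measuring 1.47 Å.

By bond order is meant the Wiberg bond order in the IAO basis, by charge the IAO charge, at B3LYP-D3(BJ)/def2-SVP. At the saddle point the calculation has C3-N9 with a bond order of 0.31 at the transition state and N5-C7 with a bond order of 0.01. The bonds already present in the partners show C3-N6 with a bond order of 1.89, N9-C7 with a bond order of 1.86 and N5-N6 with a bond order of 1.55. At the transition state, C3-N9 is further along than N5-C7. In terms of progress, C3-N9 stands at 26% of its change in bond order at the transition state, and N5-C7 stands at 1% of its change in bond order. On average the two forming bonds stand at 14% of their change in bond order, and the transition state is early.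

Which way has charge moved by this point? Partner B has given up 0.24 e of charge at the transition state, and partner A has taken up 0.24 e of charge at the transition state. What motion carries the pair across? The saddle point has a single imaginary frequency of 204i cm-1, and of the stretching of the two forming bonds in the imaginary mode, C3-N9 makes up 88%.

Now the cost. Energies are given in electronic energy with zero-point energy at B3LYP-D3(BJ)/def2-TZVP//B3LYP-D3(BJ)/def2-SVP in the gas phase, unless something else is named, and a barrier is counted from the separated molecules. The calculation gives a barrier in electronic energy with zero-point energy above the separated molecules at B3LYP-D3(BJ)/def2-TZVP//B3LYP-D3(BJ)/def2-SVP in the gas phase that comes to 1.3 kcal/mol. A second count of the climb gives a barrier in electronic energy with zero-point energy above the complex of the two partners at B3LYP-D3(BJ)/def2-TZVP//B3LYP-D3(BJ)/def2-SVP in the gas phase that comes to 4.6 kcal/mol. Where does the step end? It closes with a -50.7 kcal/mol reaction energy in electronic energy with zero-point energy between the separate, relaxed molecules of the two sides at B3LYP-D3(BJ)/def2-TZVP//B3LYP-D3(BJ)/def2-SVP in the gas phase. For steps of this kind the more reliable ωB97M-V/def2-TZVP puts the reaction energy about 12 kcal/mol lower than B3LYP-D3(BJ)/def2-TZVP does, which would make it about -63 kcal/mol with zero-point energy for this step.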